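The labelled reaction is `O=[C:3]1[CH:8]=[C:4](c2ccoc2)[C@@H:5]1Cl>>O=[C:3]=[CH:8]/[C:4](c1ccoc1)=[CH:5]\Cl`. Its reactant, `O=[C:3]1[CH:8]=[C:4](c2ccoc2)[C@@H:5]1Cl`, is a cyclobutenone, a four-membered carbon ring with a carbonyl group in it. The carbonyl carbon is C3, and its two ring neighbours are C8 and C5. C8 bears one hydrogen and is joined by the ring's double bond to C4. C4 carries the furyl group, attached through a furan carbon that has no bond to the furan oxygen. C5 is the saturated ring carbon and the one stereocentre: it bears one hydrogen and the chlorine atom, and it is bonded to both C4 and C3. The chlorine-bearing carbon therefore stands directly next to the carbonyl carbon on one side and next to the furyl-bearing carbon on the other. Each ring carbon thus carries something different: oxygen on C3, hydrogen on C8, the furyl group on C4, and hydrogen and chlorine on C5.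

The product, `O=[C:3]=[CH:8]/[C:4](=[CH:5]\Cl)c1ccoc1`, has an open chain running from the oxygen through C3, C8 and C4 to C5. Setting the two drawings side by side gives the changes. C3-C5 breaks, and the ring is lost with it. C3-C8 rises to a double bond, so C3 becomes the central carbon of a ketene, doubly bonded to both the oxygen and C8. C8-C4 drops to a single bond. C4-C5 rises to a double bond, and the chlorine stands on the terminal carbon of this alkene, C5. The furan ring and the carbon-chlorine bond are drawn the same on both sides. One bond breaks and no bond forms. The question now is how high the barrier to this ring opening is.

Each number in a solvent rests on single points at the gas-phase geometries, in electronic energy at B3LYP-D3(BJ)/def2-SVP, and is set against the gas phase; the barrier is counted from the minimum at the reactant end of the path; up to 0.5 kcal/mol counts as about the same. The calculation gives this ring opening a barrier of 32.5 kcal/mol in the gas phase. In acetonitrile the conductor-like model raises the barrier by 1.6 kcal/mol and SMD raises it by 2.0 kcal/mol. In toluene the conductor-like model raises the barrier by 0.9 kcal/mol and SMD raises it by 1.3 kcal/mol. Of the two solvents in the conductor-like model, acetonitrile gives the higher barrier, by 0.7 kcal/mol. Charges are IAO charges. The labelled atoms are C3, C8, C4 and C5, the carbons of the ring as drawn, and at them C3-C5 breaks, C3-C8 rises to a double bond, C4-C5 rises to a double bond and C8-C4 drops to a single bond. At the transition state the labelled atoms bear 0.24 e more charge, signs aside, than at the reactant end of the path. Take 100 steps computed alike whose labelled atoms bear over 0.10 e more charge, signs aside, at the transition state: acetonitrile in the conductor-like model lowers the barrier in 64 of them, leaves it about the same in 20 and raises it in 16; this step is among the 16 with the higher barrier; in SMD acetonitrile raises this step's barrier.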